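`CC[N:9]=[N+:6]=[N-:3].FC(F)(F)OC[C:4]#[CH:7]>>CC[n:9]1[n:6][n:3][c:4](COC(F)(F)F)[cH:7]1`

`CC[N:9]=[N+:6]=[N-:3].c1cc(C[C:4]#[CH:7])co1>>CC[n:9]1[n:6][n:3][c:4](Cc2ccoc2)[cH:7]1`

The pair shown is made of two reactions of a single class: from left to right as drawn, a 1,3-dipolar cycloaddition of an azide to an alkyne each time.

The single change: the trifluoromethoxy member carries a trifluoromethoxy group where the 3-furyl member carries a 3-furyl group. On the left-hand side of each reaction stand two molecules. One is ethyl azide, its nitrogen chain running N9, N6, N3, with the ethyl group on N9. The other is a terminal alkyne, with C7 as the end carbon bearing hydrogen and C4 as the inner carbon bearing a methylene. On the right-hand side stands one molecule, built on a ring of five atoms in the sequence N9, N6, N3, C4, C7. New on that side: N9-C7 and N3-C4, two bonds that form and close the ring. Gone: the triple bond of the alkyne, the two double bonds of the azide, and the formal charges on N6 and N3. C7-C4, N9-N6 and N6-N3 are ring bonds on the right-hand side. The changed group is joined to the methylene on each side, one carbon away from C4: through its oxygen in the trifluoromethoxy member, through a furan ring carbon in the 3-furyl member.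

Reaction energies are ranked with their signs, the more negative being the lower, and not ranked at 1.0 kcal/mol or less apart; one definition serves both members: right-hand side less left-hand side, taken between the separate, relaxed molecules of the two sides; what is compared throughout is the reaction energy at B3LYP-D3(BJ)/def2-SVP in the gas phase; the structures of reactants and products were optimised once, at B3LYP-D3(BJ)/def2-SVP, and their harmonic frequencies come from that level too; a molecule's zero-point-corrected energy takes in, beside the electronic energy, the energy that its harmonic vibrations keep at absolute zero.

The trifluoromethoxy member has a reaction energy of -78.8 kcal/mol in electronic energy, the 3-furyl member one of -76.6 kcal/mol, so that the trifluoromethoxy member lies 2.2 kcal/mol lower.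

Taken in the zero-point-corrected energy, the reaction energy is -73.8 kcal/mol in the trifluoromethoxy member's case and -71.7 kcal/mol in the 3-furyl member's; the two differ by 2.1 kcal/mol, with the trifluoromethoxy member the lower.

Subtracting the trifluoromethoxy member's reaction energy from the 3-furyl member's gives the energy of a formal exchange: the 3-furyl member's reaction forwards, the trifluoromethoxy member's backwards.

Between electronic energy and the zero-point-corrected energy the shifts in reaction energy are +5.0 kcal/mol for the trifluoromethoxy member, +4.9 kcal/mol for the 3-furyl member; that takes the difference from +2.2 kcal/mol to +2.1 kcal/mol: a change of 0.1 kcal/mol.

In this class, where 420 pairs of 327 reactions are counted, 0.1 kcal/mol is the median size of a difference's change, 5.0 kcal/mol that of a reaction energy's shift; in eight pairs out of ten the change is 0.3 kcal/mol or less; for the 264 pairs that can be ranked in electronic energy, the ranking in the zero-point-corrected energy is the same in 255, reversed in none and too close to call in 9; that count includes this pair.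

If the pair is a new one of this class, estimate the difference in the zero-point-corrected energy by the one in electronic energy; eight times out of ten the two lie within 0.3 kcal/mol; the lower member stays the lower in 255 of 264 pairs that can be ranked; the 0.1 kcal/mol of a difference compares with 5.0 kcal/mol for a reaction energy on its own: at least double; what is measured is the change of the kind of energy, not the error of the harmonic treatment.

Held against that rule, this pair's difference changes by 0.1 kcal/mol, within the rule's 0.3 kcal/mol; and the trifluoromethoxy member keeps the lower reaction energy from electronic energy to the zero-point-corrected energy.

How often such an estimate holds was counted on some computed cases of the class; for further cases it may hold less often.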